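In this case the forecaster could see the drawn reaction, the bonds marked as changing, the level, the medium and the questions put to it. It could see no number of the calculation, whether energy, length, bond order or charge.

The reaction as drawn is `CC[C:8]#[N+:5][CH2-:4].CO/[CH:7]=[CH:2]/C>>CC[C:8]1=[N:5][CH2:4][C@H:7](OC)[C@H:2]1C`. As drawn, from left to right, this step is a 1,3-dipolar cycloaddition of a nitrile ylide to an alkene. Partner A is `[CH2-:4][N+:5]#[C:8]CC`, which bears C4, N5 and C8, and partner B is `C/[CH:2]=[CH:7]/OC`, which bears C2 and C7.

The drawing alone settles several things. In partner A, N5 stands between C4 and C8 and carries a formal positive charge. C4 is a methylene end with a formal negative charge, and C8 bears an ethyl group. In partner B, a double bond joins C7, which bears the methoxy group, to C2, which bears the methyl group. Two bonds form, C8-C2 and C4-C7, while C2-C7 drops to a single bond and N5-C8 drops from a triple to a double bond. The product is drawn with a five-membered ring. How high is the barrier, how long are the two new contacts at the transition state, and where on the path does that structure lie?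

The forecaster reasoned that the lone pair on the methoxy oxygen would push density onto C2. C2 should then be the nucleophilic end of partner B. It thought that partner A, in a bent reactive form, would carry nucleophilic character on C4 and carbene-like electrophilic character on C8, but this is probably mistaken, as the nucleophilic end of a bent nitrile ylide is usually the nitrile carbon, here C8. On the forecaster's premise, C8-C2 was thought to be a well-matched pairing, and C4-C7 should be a poorly matched one. The forecaster concluded that C8-C2 would be considerably shorter than C4-C7 at the transition state, and that C4-C7 would still be long. The forecaster argued that the orbital gap between the partners would not be especially small because partner B would be electron-rich. It also reasoned that the regiochemistry would be the less favourable one for C4. The barrier should therefore be moderate and not very low. The forecaster expected a strongly exothermic step. The transition state should therefore lie early, with both forming bonds still long against their final single-bond lengths.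

The calculation comes next, beginning with the energy of the step. What follows is electronic energy at ωB97M-V/def2-TZVP on geometries from B3LYP-D3(BJ)/def2-SVP in the gas phase, with each barrier counted from the complex of the two partners, wherever nothing else is named. Two barrier heights are available. One is an 8.9 kcal/mol barrier at B3LYP-D3(BJ)/def2-SVP in the gas phase, in electronic energy, above the separated molecules. The other is a 16.0 kcal/mol barrier at ωB97M-V/def2-TZVP//B3LYP-D3(BJ)/def2-SVP in the gas phase, in electronic energy, above the complex of the two partners. The blind forecast of 14.0 kcal/mol for the barrier in electronic energy above the complex of the two partners at ωB97M-V/def2-TZVP//B3LYP-D3(BJ)/def2-SVP in the gas phase lies 2.0 kcal/mol under the calculated value and counts as a hit. The step as a whole comes with a -70.0 kcal/mol reaction energy at ωB97M-V/def2-TZVP//B3LYP-D3(BJ)/def2-SVP in the gas phase, in electronic energy, between the minima at the two ends of the path.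

The geometry of the saddle point is the next matter. The optimised structure has C8-C2 measuring 2.37 Å at the transition state; the forecast of 2.20 Å for C8-C2 is 0.17 Å shorter than the calculated value. The same structure has C4-C7 measuring 2.45 Å; the forecast of 2.45 Å for C4-C7 is exactly the calculated value and counts as a hit. C4-C7 at the transition state, 2.45 Å, is longer than C8-C2, 2.37 Å. For scale, the closed ring has C8-C2 measuring 1.53 Å at the product end of the path and C4-C7 measuring 1.55 Å.

Turning to the motion across the barrier, the saddle point has a single imaginary frequency of 399i cm-1. Of the stretching of the two forming bonds in the imaginary mode, C8-C2 makes up 35%, and of the stretching of the two forming bonds in the imaginary mode, C4-C7 makes up 65%. Along the path the bonds change in one stage.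

The cost of distortion comes next. The electronic distortion energy of partner B at B3LYP-D3(BJ)/def2-SVP in the gas phase, 5.9 kcal/mol, is smaller than that of partner A, 14.5 kcal/mol. Set against this stands an electronic interaction energy of -11.6 kcal/mol between the two distorted partners at the transition state at B3LYP-D3(BJ)/def2-SVP in the gas phase. By bond order is meant the Wiberg bond order in the IAO basis, by charge the IAO charge, at B3LYP-D3(BJ)/def2-SVP. As for the electrons, partner A has given up 0.06 e of charge at the transition state, and partner B has taken up 0.06 e of charge at the transition state.

What remains is the electronic description of the bonds. Within the partners, the saddle point has C2-C7 with a bond order of 1.57 at the transition state and C4-N5 with a bond order of 1.39. For the two new contacts, the bond order of C8-C2 at the transition state, 0.26, and that of C4-C7, 0.26, are about the same. C8-C2 has made 26% of its change in bond order at the transition state, and C4-C7 has made 27% of its change in bond order. C4-C7 and C8-C2 are about equally far along at the transition state. On the position of the saddle point along the path, on average the two forming bonds stand at 27% of their change in bond order at the transition state; the blind forecast that the transition state would be early holds: this is an early transition state.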